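Let us look at what the drawing puts on the reacting atoms: `[CH:4]#[N+:1][NH-:6].CC(=O)OC[C:2]#[C:7]C>>CC(=O)OC[c:2]1[nH:6][n:1][cH:4][c:7]1C`. On the left we have a chain of three atoms. C4 carries one hydrogen and is triple-bonded to N1, which bears the formal positive charge, and N6 at the other end carries one hydrogen and the formal negative charge. The alkyne partner has a methyl group on C7, and on C2 a methylene group that leads through oxygen into the acetate ester. As drawn, from left to right, this step is a 1,3-dipolar cycloaddition of a nitrile imine to an alkyne. Reading across the arrow, we find C4-C7 as one new bond and N6-C2 as the other, and the hydrogens on C4 and N6 stay where they are drawn.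

We have one set of structures to work with. The saddle point and the minima on both sides were optimised at B3LYP-D3(BJ)/def2-SVP in gas phase, and at the saddle point the reacting atoms form a ring of five atoms. Every other level is a single point on those structures. Two questions stand open. How high is the barrier at each level? And how far does each value lie from the one at the level of the geometry?

We need a convention before we write any energy: unless the sentence names something else, read every energy as electronic energy at B3LYP-D3(BJ)/def2-SVP in the gas phase and every barrier as measured from the separated molecules. For the level of the geometry, the calculation finds a barrier that comes to 5.0 kcal/mol in electronic energy above the separated molecules at B3LYP-D3(BJ)/def2-SVP in the gas phase. Now we keep the structures and take the single points one at a time. The first of them gives a barrier that comes to 11.4 kcal/mol in electronic energy above the separated molecules at B3LYP/def2-SVP//B3LYP-D3(BJ)/def2-SVP in the gas phase. A second single point brings a barrier that comes to 4.1 kcal/mol in electronic energy above the separated molecules at B3LYP-D3(BJ)/6-31G(d)//B3LYP-D3(BJ)/def2-SVP in the gas phase. The third, with another functional and another basis set, brings a barrier that comes to 8.6 kcal/mol in electronic energy above the separated molecules at M06-2X/6-311+G(d,p)//B3LYP-D3(BJ)/def2-SVP in the gas phase.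

Now the reaction energies, in the same order. From the two reactants to the product, the step carries a -112.0 kcal/mol reaction energy in electronic energy between the separate, relaxed molecules of the two sides at B3LYP-D3(BJ)/def2-SVP in the gas phase. The first single point assigns it a -105.5 kcal/mol reaction energy in electronic energy between the separate, relaxed molecules of the two sides at B3LYP/def2-SVP//B3LYP-D3(BJ)/def2-SVP in the gas phase. Next comes a -112.5 kcal/mol reaction energy in electronic energy between the separate, relaxed molecules of the two sides at B3LYP-D3(BJ)/6-31G(d)//B3LYP-D3(BJ)/def2-SVP in the gas phase. The third single point gives a -111.5 kcal/mol reaction energy in electronic energy between the separate, relaxed molecules of the two sides at M06-2X/6-311+G(d,p)//B3LYP-D3(BJ)/def2-SVP in the gas phase.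

That leaves our second question, and we return to the barrier, level by level. Set against B3LYP-D3(BJ)/def2-SVP, B3LYP/def2-SVP//B3LYP-D3(BJ)/def2-SVP raises the barrier, counted from the separated molecules, by 6.4 kcal/mol; both barriers are in electronic energy in the gas phase. Next, set against B3LYP-D3(BJ)/def2-SVP, B3LYP-D3(BJ)/6-31G(d)//B3LYP-D3(BJ)/def2-SVP moves the barrier, counted from the separated molecules, by 0.9 kcal/mol: the two values count as about the same; both barriers are in electronic energy in the gas phase. And for the third single point, set against B3LYP-D3(BJ)/def2-SVP, M06-2X/6-311+G(d,p)//B3LYP-D3(BJ)/def2-SVP raises the barrier, counted from the separated molecules, by 3.6 kcal/mol; both barriers are in electronic energy in the gas phase.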